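The forecaster's first thought on seeing the two structures was of which end of each molecule would give electrons and which would take them. The step is drawn as `c1ccc([N-:5][N+:8]#[CH:2])cc1.CC(=O)N[CH:4]=[CH2:9]>>CC(=O)N[C@@H:4]1[N:5](c2ccccc2)[N:8]=[CH:2][CH2:9]1`. As drawn, from left to right, this step is a 1,3-dipolar cycloaddition of a nitrile imine to an alkene. Partner A is `[CH:2]#[N+:8][N-:5]c1ccccc1`, which bears C2, N5 and N8, and partner B is `[CH2:9]=[CH:4]NC(C)=O`, which bears C4 and C9.

What can be read off the drawing? Partner A carries a phenyl group on N5 and a lone hydrogen on C2, with N8 between them. Partner B carries an acetamido group on C4, and C9 is a bare methylene end. Two bonds form, C2-C9 and N5-C4. The product ring holds C2, N8, N5, C4 and C9, five atoms, and the acetamido group ends up on the ring carbon next to the nitrogen that bears the phenyl group.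

Which ends should meet most readily? The forecaster reasoned that the nitrogen lone pair of the acetamido group would push electron density onto C9. It reasoned that C4 would then be the electron-poor end. To the forecaster, C2 should carry the electrophilic character of partner A and N5 should be its nucleophilic end. The forecaster concluded that the pairing of C9 with C2 should dominate. It expected the C2-C9 distance at the transition state to be the shorter one, with N5-C4 trailing at a greater distance.

How high should the climb be? The forecaster judged that a nitrile imine with a bare hydrogen on carbon would be among the most reactive dipoles. It thought partner B would be a good match for such a dipole. Bending the dipole and pyramidalizing the alkene carbons should cost little at such long forming bonds. The forecaster inferred that the saddle point should come early on the path. It expected the strong release of energy on ring formation to pull the transition state toward the reactant side. The forecaster concluded with a single figure for the barrier.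

Now the energies. What follows is electronic energy at ωB97M-V/def2-TZVP on geometries from B3LYP-D3(BJ)/def2-SVP in the gas phase, with each barrier counted from the separated molecules, wherever nothing else is named. The step as a whole comes with a -69.5 kcal/mol reaction energy in electronic energy between the separate, relaxed molecules of the two sides at ωB97M-V/def2-TZVP//B3LYP-D3(BJ)/def2-SVP in the gas phase. The climb itself comes out as a barrier that comes to 3.2 kcal/mol in electronic energy above the separated molecules at ωB97M-V/def2-TZVP//B3LYP-D3(BJ)/def2-SVP in the gas phase. The blind forecast of 10.0 kcal/mol for the barrier in electronic energy above the separated molecules at ωB97M-V/def2-TZVP//B3LYP-D3(BJ)/def2-SVP in the gas phase was 6.8 kcal/mol too high.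

What does each partner pay to reach its geometry at the saddle point? The electronic distortion energy of partner B at B3LYP-D3(BJ)/def2-SVP in the gas phase, 2.7 kcal/mol, is smaller than that of partner A, 9.7 kcal/mol. Against this stands an electronic interaction energy of -14.1 kcal/mol between the two distorted partners at the transition state at B3LYP-D3(BJ)/def2-SVP in the gas phase.

Which frontier pairing has the narrower gap? The gap from the HOMO of partner B to the LUMO of partner A at B3LYP-D3(BJ)/def2-SVP, 4.8 eV, is smaller than the gap from the HOMO of partner A to the LUMO of partner B at B3LYP-D3(BJ)/def2-SVP, 5.6 eV.

How far apart do the reacting atoms stand at the saddle point? The optimised structure has C2-C9 at 2.29 Å at the transition state. The forecast of 2.20 Å for C2-C9 was 0.09 Å too short, which counts as a hit. The other forming bond appears with N5-C4 at 2.64 Å. The forecast of 2.60 Å for N5-C4 was 0.04 Å too short, which counts as a hit. For comparison, the finished ring has C2-C9 at 1.51 Å at the product end of the path and N5-C4 at 1.47 Å.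

How far have the bonds come at that point on the path? By bond order is meant the Wiberg bond order in the IAO basis, by charge the IAO charge, at B3LYP-D3(BJ)/def2-SVP. The forming bonds appear with a bond order of 0.27 for C2-C9 at the transition state and a bond order of 0.14 for N5-C4. The bonds already present in the two molecules show a bond order of 2.14 for C2-N8, a bond order of 1.63 for C9-C4 and a bond order of 1.39 for N8-N5. The calculation assigns a synchronicity of 0.70 at the transition state. Along the path the bonds change in one stage. C2-C9 has made 26% of its change in bond order at the transition state, and N5-C4 has made 14% of its change in bond order. The two forming bonds have made 20% of their change in bond order on average. The blind forecast that the transition state would be early holds: the transition state is early.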